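`C[n:1]1[n:2][n:3][c:6](-c2cccc(C#N)c2)[n:9]1`

A methyl group sits on N1, and a phenyl ring sits on C6 with a cyano group meta to the point of attachment. N9 lies between N1 and C6, bonded to both, while N2 and N3 complete the other side of the ring. The reactant ring has five members: four nitrogens and one carbon. The step as drawn is `C[n:1]1[n:2][n:3][c:6](-c2cccc(C#N)c2)[n:9]1>>C[N-:1][N+:9]#[C:6]c1cccc(C#N)c1.[N:2]#[N:3]`. As drawn, from left to right, this step is a loss of dinitrogen from a 2,5-disubstituted tetrazole to a nitrile imine. Read off the drawing, C6-N3 and N1-N2 break, N2 and N3 leave as dinitrogen, and the chain N1, N9, C6 remains, still carrying the methyl and aryl groups.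

The forecaster pictured both bonds stretching in one concerted event. The forecaster reasoned that the transition state would have lost the cyclic delocalization of the ring before dinitrogen could offer the full stabilization of its triple bond. The forecaster expected that mismatch to fix the height of the barrier. The forecaster expected the aryl group on C6 to conjugate with the developing carbon-nitrogen triple bond and to ease both the barrier and the product energy. The forecaster judged that the new triple bond of dinitrogen would be offset by the loss of the ring, and it expected the products to lie above the reactant in electronic energy.

What follows is electronic energy at ωB97M-V/def2-TZVP on geometries from B3LYP-D3(BJ)/def2-SVP in the gas phase wherever nothing else is named, with each barrier counted from the minimum at the reactant end of the path. For the climb to the saddle point, the calculation gives a 52.9 kcal/mol barrier in electronic energy above the minimum at the reactant end of the path at ωB97M-V/def2-TZVP//B3LYP-D3(BJ)/def2-SVP in the gas phase. On that climb, the blind forecast of 41.0 kcal/mol for the barrier in electronic energy above the minimum at the reactant end of the path at ωB97M-V/def2-TZVP//B3LYP-D3(BJ)/def2-SVP in the gas phase was 11.9 kcal/mol too low. Including the zero-point term, the step has a 49.0 kcal/mol barrier in electronic energy with zero-point energy above the minimum at the reactant end of the path at ωB97M-V/def2-TZVP//B3LYP-D3(BJ)/def2-SVP in the gas phase. Next on the ladder comes a 49.8 kcal/mol barrier in enthalpy above the minimum at the reactant end of the path at ωB97M-V/def2-TZVP//B3LYP-D3(BJ)/def2-SVP in the gas phase. Passing to free energy brings a 47.9 kcal/mol barrier in free energy (harmonic, 1 atm) above the minimum at the reactant end of the path at ωB97M-V/def2-TZVP//B3LYP-D3(BJ)/def2-SVP in the gas phase. Treating the low modes after Grimme yields a 48.2 kcal/mol barrier in free energy (low modes after Grimme, 1 atm) above the minimum at the reactant end of the path at ωB97M-V/def2-TZVP//B3LYP-D3(BJ)/def2-SVP in the gas phase. The standard state of a free energy names the reference at which each species is counted, a fixed pressure for a gas and a fixed concentration for a dissolved species. With a concentration as the reference, the harmonic treatment gives a 47.9 kcal/mol barrier in free energy (harmonic, 1 M) above the minimum at the reactant end of the path at ωB97M-V/def2-TZVP//B3LYP-D3(BJ)/def2-SVP in the gas phase. The treatment after Grimme then gives a 48.2 kcal/mol barrier in free energy (low modes after Grimme, 1 M) above the minimum at the reactant end of the path at ωB97M-V/def2-TZVP//B3LYP-D3(BJ)/def2-SVP in the gas phase.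

The geometry method yields a reaction energy in electronic energy between the minima at the two ends of the path at B3LYP-D3(BJ)/def2-SVP in the gas phase that comes to 26.2 kcal/mol. The step ends with a reaction energy in electronic energy between the minima at the two ends of the path at ωB97M-V/def2-TZVP//B3LYP-D3(BJ)/def2-SVP in the gas phase that comes to 28.7 kcal/mol. The blind forecast of 16.0 kcal/mol for the reaction energy in electronic energy between the minima at the two ends of the path at ωB97M-V/def2-TZVP//B3LYP-D3(BJ)/def2-SVP in the gas phase was 12.7 kcal/mol too low.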